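`C/[CH:6]=[CH:1]\O.[H]/N=[CH:5]\[NH:8]O`

Four atoms make up the ring at the saddle point of this step: C1, C6, C5 and N8. The molecule `C/[CH:6]=[CH:1]\O` brings C1 and C6, joined by a double bond, with the hydroxyl group on C1 and the methyl group on C6. The molecule `[H]/N=[CH:5]\[NH:8]O` brings C5 and N8, joined by a single bond; C5 also carries a double bond to a nitrogen, and N8 carries a hydroxyl group. In this step C6-C5 forms and C1-N8 forms, N8-C5 breaks, and C1-C6 drops to a single bond. The product `[H]/N=[CH:5]\[C@H:6](C)[C@H:1](O)[NH:8]O` is an open chain running N8, C1, C6, C5.

The saddle point and the minima on both sides were optimised at B3LYP-D3(BJ)/def2-SVP. Every other level here is a single-point energy on those same structures. Before I plan around a barrier, I want to know what level it belongs to. What does going to another level do to the number for this saddle point? And how high is the barrier at each level?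

For the energies, barriers are counted from the separated molecules; unless something else is named they are given in electronic energy, in the gas phase, at B3LYP-D3(BJ)/def2-SVP. The two single-point levels come in turn. Set against B3LYP-D3(BJ)/def2-SVP, M06-2X/def2-TZVP//B3LYP-D3(BJ)/def2-SVP raises the barrier, counted from the separated molecules, by 5.1 kcal/mol, both in electronic energy in the gas phase. Next comes the other single-point level. Set against B3LYP-D3(BJ)/def2-SVP, ωB97M-V/def2-TZVP//B3LYP-D3(BJ)/def2-SVP raises the barrier, counted from the separated molecules, by 4.5 kcal/mol, both in electronic energy in the gas phase.

Now the barriers themselves, in the same order of levels, starting from the level of the geometry. In the calculation, keeping the structures of the saddle point and of the minima on both sides as B3LYP-D3(BJ)/def2-SVP gave them, the barrier in electronic energy above the separated molecules in the gas phase is 50.3 kcal/mol at B3LYP-D3(BJ)/def2-SVP, 55.4 kcal/mol at M06-2X/def2-TZVP and 54.8 kcal/mol at ωB97M-V/def2-TZVP.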